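`O[C:5](O)=[O:8].C/[N:9]=[CH:7]\O`

Two bonds have to be made: C7-C5 forms and N9-O8 forms. In the drawn structures C7-N9 drops to a single bond and C5-O8 drops to a single bond, so the four reacting atoms close a ring. The whole change reads `O[C:5](O)=[O:8].C/[N:9]=[CH:7]\O>>C[N:9]1[O:8][C:5](O)(O)[CH:7]1O`.

Who brings which atoms? In the naming used below, partner A is `C/[N:9]=[CH:7]\O`, which bears C7 and N9, and partner B is `[O:8]=[C:5](O)O`, which bears C5 and O8. C7 carries a hydroxyl group and N9 a methyl group; C5 carries two hydroxyl groups, which stay on it in the product.

How close have the two pairs of atoms come at the saddle point? The optimised structure has C7-C5 at 1.75 Å and N9-O8 at 2.05 Å at the transition state. For scale, the ring ends with C7-C5 at 1.55 Å at the product end of the path and N9-O8 at 1.49 Å.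

Which of the two new bonds has come further? A word on the measure is needed here: the bond orders are of Wiberg's kind, in the IAO basis and the charges are IAO charges, at B3LYP-D3(BJ)/def2-SVP. By this measure the bond order of C7-C5 at the transition state, 0.58, is larger than that of N9-O8, 0.35, and at the transition state, C7-C5 is further along than N9-O8. And the two double bonds? The same analysis shows C7-N9 with a bond order of 1.20 at the transition state and C5-O8 with a bond order of 1.16.

Where between reactants and product does this point lie? In the calculation on average the two forming bonds stand at 51% of their change in bond order, and the saddle point is central.

Does charge pass from one molecule to the other? According to the computed charges, partner A has given up 0.21 e of charge at the transition state.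

What does it cost to bend each molecule into the shape it has in the four-membered arrangement? First the convention for the energies: barriers are counted from the separated molecules; unless something else is named they are given in electronic energy, in the gas phase, at ωB97M-V/def2-TZVP//B3LYP-D3(BJ)/def2-SVP. In the split of the energy, the 24.1 kcal/mol of electronic energy to distort partner A, the 39.5 kcal/mol of electronic energy to distort partner B and the electronic interaction energy of 24.3 kcal/mol between them add up to the barrier of 87.9 kcal/mol in electronic energy above the separated molecules at B3LYP-D3(BJ)/def2-SVP in the gas phase.

How high, finally, is the climb? The calculation finds a 91.7 kcal/mol barrier in electronic energy above the separated molecules at ωB97M-V/def2-TZVP//B3LYP-D3(BJ)/def2-SVP in the gas phase.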